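Which bonds change, and between which labelled atoms, in the step `C1CCC([C:2](=[CH2:4])[CH2:7][N:9]=[N+:8]=[N-:1])C1>>C1CCC([C:2]([CH2:4][N:1]=[N+:8]=[N-:9])=[CH2:7])C1`? In the reactant, C2 bears a cyclopentyl ring and stands between two carbons: C4, a terminal methylene joined to C2 by the double bond, and C7, a methylene that carries the azide chain of N9, N8 and N1 through N9. As drawn, from left to right, this step is a [3,3]-sigmatropic shift of an allylic azide (Winstein rearrangement). The molecules on the two sides of this step are the same, though atoms have changed places: the step is degenerate. N1-C4 forms as the new bond, joining the terminal nitrogen of the chain to the methylene C4. N9-C7 breaks, and C7 is left with no bond to nitrogen. C2-C4 drops to a single bond, and C7-C2 rises to a double bond. In the product, C7 is the terminal methylene on C2, and C4 is the methylene that carries the azide chain, attached through N1 with N9 as its terminal nitrogen. The negative formal charge, drawn on N1 in the reactant, is drawn on N9 in the product. As its zero a barrier has the reactant at its lowest located minimum; barriers are told in electronic energy, at B3LYP-D3(BJ)/def2-SVP; a solvent model enters by single points alone, on the geometries optimised in the gas phase. This step has a barrier of 25.0 kcal/mol in the gas phase and one of 23.3 kcal/mol in a conductor-like polarizable continuum model of acetonitrile; the shift with the change of medium is -1.7 kcal/mol. In the class as counted, 140 steps, the shifts centre on a median of -1.7 kcal/mol, with eight of ten inside -2.6 kcal/mol to -0.7 kcal/mol; this step belongs to those counted and lies within that span. With a further step of the class in view, the barrier in the gas phase less 1.7 kcal/mol serves as the estimate of the one in the conductor-like model of acetonitrile, the margin being 1.0 kcal/mol (so far does the span reach from its median); the margin is as wide as the shift scatters in the class and says nothing of a model's accuracy; with 1.0 kcal/mol of margin on 1.7 kcal/mol, eight cases of ten share the sign of the shift, while its size runs from -2.6 kcal/mol to -0.7 kcal/mol. Put to this step, the rule gives 25.0 kcal/mol less 1.7 kcal/mol, or 23.3 kcal/mol: to the tenth the barrier computed in the conductor-like model of acetonitrile; had nothing been taken off, 1.7 kcal/mol would lie between the two.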